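`CC[C:6]#[N+:1][O-:7].CS(=O)(=O)/[CH:9]=[CH:2]/C`

The question is what replacing the methylsulfonyl group on C9 by a trifluoromethyl group does to the barrier of a nitrile oxide cycloaddition and to its transition state.

As drawn, the reaction of the methylsulfonyl member is `CC[C:6]#[N+:1][O-:7].CS(=O)(=O)/[CH:9]=[CH:2]/C>>CC[C:6]1=[N:1][O:7][C@@H:9](S(C)(=O)=O)[C@@H:2]1C`; the trifluoromethyl member swaps the alkene for `C/[CH:2]=[CH:9]/C(F)(F)F` and keeps the nitrile oxide `CC[C:6]#[N+:1][O-:7]`. In both alkenes a methyl group sits on C2 and the group that varies sits on C9, directly on an atom that gains a bond. In the nitrile oxide, C6 carries an ethyl group and O7 sits on N1. C6-C2 forms, O7-C9 forms, C6-N1 drops from a triple to a double bond and C2-C9 drops to a single bond, so a five-membered ring closes through C6, N1, O7, C9 and C2.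

From these structures one would expect the comparison to isolate the acceptor. The forecaster reasoned that the sulfonyl group would be a genuine conjugating acceptor and that it would polarise the double bond strongly. The forecaster thought that the trifluoromethyl group would withdraw only inductively, and that it would lower the alkene's empty orbital less. The forecaster expected the methylsulfonyl member to have the lower barrier, and it guessed a definite gap between the two.

Unless something else is named, an energy here is an electronic energy at ωB97M-V/def2-TZVP on geometries from B3LYP-D3(BJ)/def2-SVP in the gas phase and a barrier is counted from the separated molecules. The blind forecast that the methylsulfonyl member would have the lower barrier holds: the barrier in electronic energy above the separated molecules at ωB97M-V/def2-TZVP//B3LYP-D3(BJ)/def2-SVP in the gas phase for the trifluoromethyl member, 14.7 kcal/mol, is higher than that for the methylsulfonyl member, 12.0 kcal/mol. For the effect of the exchange, the barrier in electronic energy above the separated molecules at ωB97M-V/def2-TZVP//B3LYP-D3(BJ)/def2-SVP in the gas phase of the trifluoromethyl member lies 2.7 kcal/mol above that of the methylsulfonyl member. The blind forecast of 2.5 kcal/mol for the gap by which the methylsulfonyl member would lie below the other, both barriers taken in electronic energy above the separated molecules at ωB97M-V/def2-TZVP//B3LYP-D3(BJ)/def2-SVP in the gas phase, came out 0.2 kcal/mol too small, which counts as a hit.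

Next comes the transition state of each member, where the reacting atoms form a ring of five atoms. Charges are IAO charges and bond orders are Wiberg bond orders in the IAO basis, at B3LYP-D3(BJ)/def2-SVP. The transition state is early in both members. The exchanged group stands on one end of O7-C9, and this bond is the one to ask about now. At C9, the atom bearing that group, the charge on C9 at the transition state of the methylsulfonyl member, -0.36 e, is more negative than that at the transition state of the trifluoromethyl member, -0.18 e. At the oxygen end of the same bond, the charge on O7 at the transition state of the trifluoromethyl member, -0.31 e, is more positive than that at the transition state of the methylsulfonyl member, -0.34 e. The other forming bond is C6-C2, and at its nitrile carbon the methylsulfonyl member shows a charge of 0.06 e on C6 at the transition state of the methylsulfonyl member, while the trifluoromethyl member shows a charge of 0.04 e on C6 at the transition state of the trifluoromethyl member. The two members are about the same in the mean share of their change in bond order that the two forming bonds have made, the charge on C2 and the synchronicity, all at the transition state.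

The step ends in the ring products `CCC1=NO[C@@H](S(C)(=O)=O)[C@@H]1C` and `CCC1=NO[C@H](C(F)(F)F)[C@H]1C`, and for this end of the path the reaction energy in electronic energy between the separate, relaxed molecules of the two sides at ωB97M-V/def2-TZVP//B3LYP-D3(BJ)/def2-SVP in the gas phase for the trifluoromethyl member, -48.0 kcal/mol, is higher than that for the methylsulfonyl member, -49.6 kcal/mol. Returning to the barriers, the barrier in electronic energy above the separated molecules at B3LYP-D3(BJ)/def2-SVP in the gas phase for the trifluoromethyl member, 10.1 kcal/mol, is higher than that for the methylsulfonyl member, 5.8 kcal/mol.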